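Put yourself in the forecaster's seat, with only the drawn structures before you: `O=CN[CH2:3][CH2:9][OH:4]>>[H][H].O=CN[CH2:3][CH:9]=[O:4]`. The forecaster thought at once of three hydrogens changing partners around a ring of reacting atoms. What can you read off the drawing yourself? In the reactant `O=CN[CH2:3][CH2:9][OH:4]`, H3 sits on C3, H9 sits on C9 and H4 sits on O4. In the products, `[H][H]` and `O=CN[CH2:3][CH:9]=[O:4]`, H4 and H3 are bonded to one another, the former H9 is bonded to C3, and the O4-C9 bond rises to a double bond. You can list the bonds: H4-H3 forms, C3-H9 forms, C3-H3 breaks, C9-H9 breaks, O4-H4 breaks.

How high would the climb be? The forecaster reasoned that a plain loss of hydrogen from an alcohol should be very costly, since the two hydrogens would have to meet in a cramped arrangement with poor orbital overlap. The forecaster argued that the extra shift of H9 between the two carbons would add to that cost. It reasoned that the nitrogen lone pair next to C3 and the oxygen lone pairs next to C9 could take off only a small amount.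

And the look of the saddle point? The forecaster reasoned that the hydrogen molecule and the carbonyl group would both have to be built to a large degree, so the transition state should be late. It expected C3-H3 to be markedly stretched. It expected O4-H4 to be lengthened to a lesser degree, since H4 would be handed to a partner that was already forming.

Bond orders (Wiberg, IAO basis) and IAO charges are ours, at B3LYP-D3(BJ)/def2-SVP on the geometries of the data set of Grambow, Pattanaik and Green, as is any energy named at that level. The saddle point and the energies at ωB97X-D3/def2-TZVP are that set's own: electronic energies with zero-point energy in the gas phase, each side as the set optimised it, the molecules of a side together as one complex. The set checked that the motion of the imaginary mode fits the bonds that change, and it reports no path followed down from the saddle point.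

Now take the bonds one by one, beginning with the bond from C3 to the departing hydrogen. The optimised structures have C3-H3 at 1.09 Å in the reactant and C3-H3 at 2.06 Å at the transition state. On that length: the forecast of 1.55 Å for C3-H3 was 0.51 Å too short. What about the hydroxyl bond? You find O4-H4 at 0.97 Å in the reactant and O4-H4 at 1.63 Å at the transition state. The forecast of 1.30 Å for O4-H4 was 0.33 Å too short. Between the two leaving hydrogens the saddle point shows H4-H3 at 0.81 Å, to be set beside H4-H3 at 0.75 Å in the products' complex.

Where is the migrating hydrogen H9? The saddle point has C9-H9 at 1.15 Å at the transition state and C3-H9 at 1.85 Å. The bond orders speak to the same pair of questions: the bond order of C9-H9 at the transition state, 0.76, is larger than that of C3-H3, 0.14, and the bond order of H4-H3 at the transition state, 0.76, is larger than that of C3-H9, 0.12.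

How far has each bond come? For the three bonds of the hydrogen loss: C3-H3 has made 85% of its change in bond order at the transition state, O4-H4 has made 77% of its change in bond order, and H4-H3 has made 76% of its change in bond order. For the two bonds of H9: C9-H9 has made 19% of its change in bond order, and C3-H9 has made 14% of its change in bond order. Over all five, on average the several forming and breaking bonds stand at 54% of their change in bond order. As to the position of the saddle point, the blind forecast that the transition state would be late does not hold: the saddle point is central.

The vibrational analysis shows a single imaginary frequency of 688i cm-1.

Finally the energies. The step comes with a reaction energy of 19.6 kcal/mol. For the way back there is a reverse barrier of 67.8 kcal/mol above the products' complex. In the forward direction the calculation gives an 87.4 kcal/mol barrier above the reactant. Against that figure, the blind forecast of 97.0 kcal/mol for the barrier was 9.6 kcal/mol too high.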